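Start with the two rings as drawn, `CN(C)C(=O)[C@H:8]1[CH2:1][N:4](C)[C:6]1=O` for the dimethylcarbamoyl member and `C[N:4]1[CH2:1][C@@H:8](C(F)(F)F)[C:6]1=O` for the trifluoromethyl member. You see four ring atoms in each: C8, C1, N4 and C6. N4 carries a methyl group, C6 carries the carbonyl oxygen, and C1 is a methylene. What differs? The group on C8, and nothing else. Now ask what that atom does in the reaction, `CN(C)C(=O)[C@H:8]1[CH2:1][N:4](C)[C:6]1=O>>CN(C)C(=O)[CH:8]=[CH2:1].C[N:4]=[C:6]=O`. C8-C6 breaks, and C1-N4 breaks. C8-C1 rises to a double bond, and N4-C6 rises to a double bond. You are left with an alkene and methyl isocyanate, `CN=C=O`. The changed group sits directly on a reacting atom, C8, in both members.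

What would you expect from these structures alone? The forecaster pictured C8 carrying negative charge on the way to the transition state. It reasoned that the carbonyl of the dimethylcarbamoyl group would take up that charge by conjugation. The forecaster expected the conjugated product of that member to help already at the transition state. The forecaster argued that the trifluoromethyl group could stabilise the charge through induction alone, and that this would be weaker. The forecaster thought that this group would give the new double bond no conjugation. The forecaster concluded that the dimethylcarbamoyl member would have the lower barrier, and it guessed the size of the gap as well.

Unless something else is named, an energy here is an electronic energy at ωB97M-V/def2-TZVP on geometries from B3LYP-D3(BJ)/def2-SVP in the gas phase, and a barrier is counted from the reactant at its lowest located minimum. On the order of the two members, the blind forecast that the dimethylcarbamoyl member would have the lower barrier holds: the barrier in electronic energy above the reactant at its lowest located minimum at ωB97M-V/def2-TZVP//B3LYP-D3(BJ)/def2-SVP in the gas phase for the trifluoromethyl member, 60.6 kcal/mol, is higher than that for the dimethylcarbamoyl member, 58.6 kcal/mol. The barrier in electronic energy above the reactant at its lowest located minimum at ωB97M-V/def2-TZVP//B3LYP-D3(BJ)/def2-SVP in the gas phase of the dimethylcarbamoyl member lies 2.0 kcal/mol below that of the trifluoromethyl member. The blind forecast of 5.0 kcal/mol for the gap by which the dimethylcarbamoyl member would lie below the other, both barriers taken in electronic energy above the reactant at its lowest located minimum at ωB97M-V/def2-TZVP//B3LYP-D3(BJ)/def2-SVP in the gas phase, came out 3.0 kcal/mol too large.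

Now look inside each transition state. Which bonds do you ask about? Begin at the carbon that carries the changed group, with C8-C6, and go on across the ring to C1-N4. The bond orders are of Wiberg's kind, in the IAO basis, at B3LYP-D3(BJ)/def2-SVP. The two members are about the same in the C8-C6 distance, the C1-N4 distance, the mean share of their change in bond order that the two breaking bonds have made and the synchronicity, all at the transition state. And how far along the path does each member stand at that point? The transition state is late in both members. Where does each step end, once alkene and isocyanate have separated? The reaction energy in electronic energy between the separate, relaxed molecules of the two sides at ωB97M-V/def2-TZVP//B3LYP-D3(BJ)/def2-SVP in the gas phase for the dimethylcarbamoyl member, 21.0 kcal/mol, is higher than that for the trifluoromethyl member, 18.5 kcal/mol. For a second look at the pair of barriers, the barrier in electronic energy above the reactant at its lowest located minimum at B3LYP-D3(BJ)/def2-SVP in the gas phase for the trifluoromethyl member, 58.9 kcal/mol, is higher than that for the dimethylcarbamoyl member, 56.5 kcal/mol.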